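Which bonds have to be made and broken can be read off the labelled drawing: `Clc1ccccc1[C@@H:7]([CH:9]=[CH2:2])[O:5][C:4]#[N:8]>>Clc1ccccc1/[CH:7]=[CH:9]/[CH2:2][N:8]=[C:4]=[O:5]`. As drawn, from left to right, this step is a [3,3]-sigmatropic rearrangement of an allylic cyanate or thiocyanate to an isocyanate or isothiocyanate. N8-C2 has to be made and O5-C7 has to be broken; these are the two bonds that form or break outright, and four others change order.

The reactant, `[CH2:2]=[CH:9][C@@H:7]([O:5][C:4]#[N:8])c1ccccc1Cl`, is an allylic cyanate. C7 is a stereocentre carrying one hydrogen, an aromatic ring with a chlorine in the ortho position, the oxygen O5, and a vinyl group made up of C9 and its methylene end C2. Two arms leave C7. One runs through O5 to C4 and ends at the nitrogen N8, which bears nothing beyond C4. The other runs through C9 and ends at C2. The atoms that have to be joined, N8 and C2, are the ends of these two arms. At the saddle point in the calculation, the reacting atoms form a ring of six atoms: C7, O5, C4, N8, C2 and C9. The chlorine and the aromatic ring stand outside that ring.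

In the cyanate arm, N8-C4 drops from a triple to a double bond and C4-O5 rises to a double bond. In the carbon arm, C7-C9 rises to a double bond and C9-C2 drops to a single bond.

The product, `[O:5]=[C:4]=[N:8][CH2:2]/[CH:9]=[CH:7]/c1ccccc1Cl`, is an isocyanate. C2 is a methylene carbon bearing N8, O5 is a terminal oxygen on C4, and C7 is an alkene carbon holding the aromatic ring and one hydrogen, with the new double bond drawn trans.

The geometries come from B3LYP-D3(BJ)/def2-SVP; the barriers, electronic energies in the gas phase, count from the reactant at its lowest located minimum. This step's barrier is 17.8 kcal/mol at M06-2X/def2-TZVP and 15.9 kcal/mol at ωB97M-V/def2-TZVP: it moves by -1.9 kcal/mol. Its class, 165 steps computed alike, has a median of -2.2 kcal/mol for that change, with eight of ten from -2.8 kcal/mol to -1.1 kcal/mol: this step lies inside that span. For a next step of this class computed alike: add the class's median to the barrier at M06-2X/def2-TZVP and allow for 1.1 kcal/mol: so near the sum came to the barrier at ωB97M-V/def2-TZVP in eight of ten or more of these steps. This step's own sum, 15.6 kcal/mol, misses its barrier at ωB97M-V/def2-TZVP by 0.3 kcal/mol: within the allowance.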